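Which groups sit on or next to the reacting atoms in `CCC(=O)[C:2](=[O:6])[CH2:8][SiH:4](C)C>>CCC(=O)[C:2]([O:6][SiH:4](C)C)=[CH2:8]`? On the left, C2 is a carbonyl carbon, double-bonded to O6. Its two carbon neighbours are the methylene carbon C8 and another carbonyl carbon, which carries an ethyl group. The molecule is thus a diketone with its two carbonyl groups side by side.

What does C8 carry? It bears two hydrogens and the silicon atom Si4. Si4 in turn bears one hydrogen and two methyl groups. Silicon and O6 are linked through a short chain in the reactant: Si4 to C8, C8 to C2, C2 to O6.

The step drawn here, read from left to right, is a 1,3-shift of a silyl group from carbon to oxygen.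

Which bonds change along that chain? Si4-C8 breaks and Si4-O6 forms. C8-C2 rises to a double bond, and C2-O6 drops to a single bond. One bond therefore forms, one breaks, and the other two change their order.

Which parts of the molecule keep all their bonds? The ethyl group, the neighbouring carbonyl group, the two methyl groups and the hydrogen on Si4 stand outside the list of changes.

What is new in the product, `[CH2:8]=[C:2]([O:6][SiH:4](C)C)C(=O)CC`? It is a silyl enol ether. C8 is now a terminal methylene carbon with its two hydrogens, and O6 links C2 to the dimethylsilyl group. C2 still carries the ketone group with its ethyl chain.

On geometries from B3LYP-D3(BJ)/def2-SVP throughout: electronic energies in the gas phase, with barriers from the reactant at its lowest located minimum.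

This step's barrier reads 36.3 kcal/mol at B3LYP-D3(BJ)/def2-SVP and 34.5 kcal/mol at B3LYP-D3(BJ)/def2-TZVP, a move by -1.8 kcal/mol.

Among the 118 steps of its class computed alike the median move is -1.6 kcal/mol; between -2.1 kcal/mol and -1.2 kcal/mol lie eight of ten: this step lies inside that span.

Add the class's median to a barrier at B3LYP-D3(BJ)/def2-SVP: in eight of ten or more of these steps the sum lay within 0.5 kcal/mol of the barrier at B3LYP-D3(BJ)/def2-TZVP; on a next step of the class allow for as much.

This step's own sum, 34.7 kcal/mol, misses its barrier at B3LYP-D3(BJ)/def2-TZVP by 0.2 kcal/mol: within the allowance; with nothing added the two barriers lie 1.8 kcal/mol apart; this step is one of the 118 steps counted.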